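Note to self on this step. What the forecaster could see: the structures, the bonds that change and what was asked. What it could not see: any number from the calculation.

The step as drawn: `c1c2c(N(CCCC)/C(=C/[C@:2](OCC(F)(F)F)([NH+:5]3CCCC3)[O-:6])S2)ccc1.c1cc[nH:7][c:4](c1)=[O:1]>>C(C(F)(F)F)O[C@:2]([OH:6])([N:5]1CCCC1)/C=C1\Sc2c(cccc2)N1CCCC.c1[c:4]([n:7]ccc1)[OH:1]`

What happens here is a proton relay by way of 2-pyridone which converts a zwitterionic tetrahedral adduct into the neutral one.

Reading the drawing: C2 in the substrate carries O6 with a negative charge, N5 with a positive charge and H5, and the oxygen of the trifluoroethoxy group. The pyridone has H7 on N7 and O1 on C4. O6-H7 and H5-O1 form, while N5-H5 and N7-H7 break. In the products the former H7 sits on O6, N5 is neutral, and the former H5 sits on O1.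

Now the forecast, before any number. The forecaster pictured the pyridone as a shuttle that should hand H7 to O6 and take H5 from N5 through O1. It reasoned that the alkoxide should be very basic and the ammonium proton quite acidic. The forecaster expected the reactant end of things to be prearranged, with H7 pulled toward O6 and H5 directed at O1. It thought that only a slight tightening of the ring-like array should be needed among the heavy atoms. The forecaster judged the barrier from this and committed to one number for it.

On the lengths, the forecaster expected the two transfers to be uneven. It reasoned that the alkoxide should capture H7 first. It expected O6-H7 to be nearly formed at the transition state, slightly stretched beyond a normal hydroxyl length. It reasoned that the remaining climb should belong to H5 leaving N5 for the weakly basic O1. It expected O1 to become more basic as the ring nitrogen lost its proton. N5-H5 should be clearly elongated, with H5 somewhat nearer to N5 than to O1.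

Now what came out.

The energies and geometries were obtained with OrbMol v2 (a neural network potential).

As a convention, numbers mean gas-phase electronic energy, measured from the minimum on the reactant side, if nothing else is said; at the reactant end the molecules lie together as one complex.

Overall this step carries a reaction energy of -0.5 kcal/mol from one end of the path to the other, where the products remain together as one complex. For the climb itself the calculation gives a barrier of 3.9 kcal/mol. The barrier rests on one initial conformer.

The blind forecast of 3.5 kcal/mol for the barrier came out 0.4 kcal/mol too low.

On to the geometry, beginning with the oxygen that takes H7. The optimised structures have O6-H7 measuring 1.16 Å at the saddle point, against an O6-H7 distance of 0.99 Å at the path's product end.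

The blind forecast of 1.12 Å for O6-H7 at the transition state ended up 0.04 Å too short.

The pyridone nitrogen is the other partner of that proton, and here the computed values are an N7-H7 distance of 1.05 Å at the reactant end of the path and an N7-H7 distance of 1.34 Å at the transition state.

The bond orders are Wiberg's, from GFN2-xTB. H7 sits between an O6-H7 bond order of 0.50 in the transition state and an N7-H7 bond order of 0.37. H5 sits between an N5-H5 bond order of 0.73 and an H5-O1 bond order of 0.16. Among the heavy atoms there are a C2-N5 bond order of 0.79 and an O1-C4 bond order of 1.39.

Now the lengths around H5. On the pyridone oxygen the calculation finds H5-O1 measuring 1.53 Å at the saddle point, against an H5-O1 distance of 1.01 Å at the path's product end. On the ammonium side the optimised structures give N5-H5 measuring 1.04 Å at the start of the path and an N5-H5 distance of 1.08 Å at the transition state.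

The guess of 1.22 Å for N5-H5 proved 0.14 Å too long. The potential stands in for ωB97M-V in def2-TZVPD. A fit to DFT on related steps lowered the energy of the saddle point by three tenths of a kcal/mol.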